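The forecaster could see the structures of this one step, the bonds that change in it, the level and the medium. It could see no number from the calculation. The reaction as drawn is `COC(=O)C[C:8]1=[CH:2][N:5](C)[C:3](=[O:6])[C:4]1=O>>COC(=O)C[C:8](/[CH:2]=[N:5]/C)=[C:4]=O.[C-:3]#[O+:6]`.

As drawn, from left to right, this step is a loss of carbon monoxide from a pyrrole-2,3-dione to an imidoylketene.

What do the structures show? The reactant is a five-membered ring of N5, C3, C4, C8 and C2. N5 carries a methyl group, C3 carries O6, and C4 carries a second carbonyl oxygen. C8 carries a methylene group that leads to the methyl ester. On the product side, C3 and O6 have left as carbon monoxide, and the four remaining ring atoms form an open chain. Two bonds break, N5-C3 and C3-C4. C4-C8 rises to a double bond, which makes C4 the ketene carbon. N5-C2 rises to a double bond, which gives the imine, C8-C2 drops to a single bond, and C3-O6 rises to a triple bond.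

What should the step cost? The forecaster reasoned that a stable amide bond would have to break. It reasoned that an energy-rich ketene and carbon monoxide would form as well. From these two costs the forecaster guessed a figure for the barrier.

How should the two ring bonds stretch? The forecaster reasoned that C3-C4 would be the weaker bond because it links two carbonyl carbons. It expected that bond to stretch the more at the saddle point. The forecaster thought that N5-C3 would be an amide-type bond supported by the nitrogen lone pair. That bond should stretch only moderately. The forecaster guessed a distance for each of the two.

Where should the saddle point sit along the path? The forecaster reasoned that the cumulene and the imine would be only partly formed there, and it expected a central transition state.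

What does the path look like in the calculation? The optimised saddle point has a single imaginary frequency of 192i cm-1. The path has a single stage. The motion across the saddle point divides between the two ring bonds: of the stretching of the two breaking bonds in the imaginary mode, N5-C3 makes up 40%, and of the stretching of the two breaking bonds in the imaginary mode, C3-C4 makes up 60%.

How long are those two bonds? The link from the ring nitrogen to C3 appears in the optimised structures as N5-C3 at 1.39 Å at the reactant end of the path and N5-C3 at 2.15 Å at the transition state. The forecast of 1.75 Å for N5-C3 was 0.40 Å too short.

The link between the two carbonyl carbons comes next, with C3-C4 at 1.57 Å at the reactant end of the path and C3-C4 at 2.24 Å at the transition state. The forecast of 2.05 Å for C3-C4 was 0.19 Å too short. C3-C4 is still the longer bond, but N5-C3 has lengthened more, so on that measure the guess that C3-C4 would stretch the more does not hold.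

How high is the climb? Unless the sentence names something else, read every energy as electronic energy at ωB97M-V/def2-TZVP on geometries from B3LYP-D3(BJ)/def2-SVP in the gas phase and every barrier as measured from the minimum at the reactant end of the path. For the opening of the ring and the loss of carbon monoxide, the calculation arrives at a 29.9 kcal/mol reaction energy at ωB97M-V/def2-TZVP//B3LYP-D3(BJ)/def2-SVP in the gas phase, in electronic energy, between the minima at the two ends of the path. Over that path lies a 45.3 kcal/mol barrier at ωB97M-V/def2-TZVP//B3LYP-D3(BJ)/def2-SVP in the gas phase, in electronic energy, above the minimum at the reactant end of the path. The blind forecast of 40.0 kcal/mol for the barrier in electronic energy above the minimum at the reactant end of the path at ωB97M-V/def2-TZVP//B3LYP-D3(BJ)/def2-SVP in the gas phase was 5.3 kcal/mol too low.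

How far have the bonds come at the saddle point? Bond orders are Wiberg bond orders in the IAO basis and charges are IAO charges, at B3LYP-D3(BJ)/def2-SVP. The bond order of N5-C3 at the transition state, 0.28, and that of C3-C4, 0.26, are about the same. The atoms of the open chain show N5-C2 with a bond order of 1.75 at the transition state, C4-C8 with a bond order of 1.49 and C8-C2 with a bond order of 1.15. The departing carbon and its oxygen have C3-O6 with a bond order of 2.36.

The charges on the two carbonyl carbons belong here as well. The departing carbon has a charge of 0.37 e on C3 at the reactant end of the path and a charge of 0.20 e on C3 at the transition state. The ketene carbon has a charge of 0.30 e on C4 at the reactant end of the path and a charge of 0.42 e on C4 at the transition state.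

Set against the whole path, N5-C3 stands at 75% of its change in bond order, and C3-C4 stands at 70% of its change in bond order. On average the two breaking bonds stand at 73% of their change in bond order. The blind forecast that the transition state would be central does not hold: this is a late transition state.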